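Question: which bonds change in the step `C/[N:9]=[C:5](/O)[C:6](O)=[C:1](C)C>>C[N:9]1[C:1](C)(C)[C:6](O)=[C:5]1O`, and where does its barrier stand among the steps of its class?

As drawn, N9 bears a methyl group, C5 and C6 each bear a hydroxyl group, and C1 bears two methyl groups. Its class: steps of two public data sets, computed anew, in which bonds between the same elements form, break and change their order in the same pattern.

In the reactant, N9, C5, C6 and C1 make up an open chain, in that sequence, and the molecule is neutral, with no formal charge on any atom. N9 is doubly bonded to C5, C5 is singly bonded to C6, and C6 is doubly bonded to C1. None of the four carries a hydrogen. The two ends of the chain are N9 and C1, and the step joins them: the bond C1-N9 forms. This is the one new bond, and no bond breaks. The other three changes are changes of order within the chain: C6-C1 drops to a single bond, C5-C6 rises to a double bond, and C5-N9 drops to a single bond. Each hydroxyl group stays on its carbon, each methyl group stays on its atom, and no hydrogen moves from one atom to another. The reactant has two double bonds as drawn, and the product has one. New in the product is a four-membered ring of N9, C1, C6 and C5: N9 now bears three single bonds, C1 is a saturated carbon bearing its two methyl groups beside N9 and C6, and the double bond between C5 and C6 has a hydroxyl group on each end.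

The geometries come from B3LYP-D3(BJ)/def2-SVP; the barriers, electronic energies in the gas phase, count from the minimum at the reactant end of the path. From B3LYP/def2-SVP to B3LYP-D3(BJ)/def2-SVP this step's barrier goes from 61.2 kcal/mol to 60.5 kcal/mol: by -0.7 kcal/mol. In its class, 261 steps computed alike, the same change comes to -0.1 kcal/mol in the median and to between -0.7 kcal/mol and +0.4 kcal/mol in eight of ten: this step lies at the lower edge of that span. Between B3LYP/def2-SVP and B3LYP-D3(BJ)/def2-SVP the class's median move is small, -0.1 kcal/mol: on a next step of this class computed alike it is the allowance that counts: 0.6 kcal/mol around the barrier at B3LYP/def2-SVP with the median added, as in eight of ten or more of these steps. This step's own sum, 61.1 kcal/mol, misses its barrier at B3LYP-D3(BJ)/def2-SVP by 0.6 kcal/mol: within the allowance; without the median added the miss is 0.7 kcal/mol; this step is itself among the 261 steps counted.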